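What the forecaster had in front of it in this case was limited: the structures, the bonds that change, the level, the medium and the question asked. The numbers of the calculation stayed hidden from it, and this discussion keeps those two kinds of knowledge apart. The reaction as drawn is `[CH:5]#[N+:8][CH2-:7].Fc1ccccc1C[C:2]#[CH:1]>>Fc1ccccc1C[C:2]1=[CH:1][CH2:7][N:8]=[CH:5]1`. The step drawn here, read from left to right, is a 1,3-dipolar cycloaddition of a nitrile ylide to an alkyne. Partner A is `[CH:5]#[N+:8][CH2-:7]`, which bears C5, C7 and N8, and partner B is `[CH:1]#[C:2]Cc1ccccc1F`, which bears C1 and C2. In partner A the methylene carbon C7 carries the formal negative charge, N8 carries the formal positive charge, and C5 is the terminal carbon bound to N8 by a triple bond. In partner B the terminal carbon is C1, while C2 bears the methylene link to the fluorinated benzene ring. Two bonds form, C5-C2 and C7-C1. The product is a five-membered ring carrying the fluorobenzyl group on one of its carbons. In that drawn product a double bond joins C1 to C2, a further double bond joins N8 to C5, and a single bond joins N8 to C7.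

The forecaster judged the alkyne to be essentially unactivated. It reasoned that the high-lying filled orbital of the ylide would lie mainly on C7 (probably a mistake, as that orbital is usually held to be larger on the nitrile carbon C5) and that the empty orbital of the alkyne would have its larger coefficient on C1. The forecaster thought that the group on C2 would favour the same pairing. From this one would expect a markedly uneven transition state, with C7-C1 considerably more advanced than C5-C2. The forecaster argued that nitrile ylides are among the most reactive dipoles, and it reasoned that their small frontier gap should keep the barrier low. The forecaster concluded that a strongly exothermic cycloaddition of this kind should have an early transition state with long forming bonds.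

The calculation can now be taken in turn, beginning with the overall form of the path. The path has a single stage, and the saddle point on it has a single imaginary frequency of 414i cm-1. Energies come next, and their convention is stated once: here the level is ωB97M-V/def2-TZVP//B3LYP-D3(BJ)/def2-SVP in the gas phase, energies are told in electronic energy and a barrier is measured from the complex of the two partners, save where something else is named. For the climb to the saddle point, the calculation yields a barrier that comes to 13.5 kcal/mol above the complex of the two partners, in electronic energy at ωB97M-V/def2-TZVP//B3LYP-D3(BJ)/def2-SVP in the gas phase. The blind forecast of 9.5 kcal/mol for the barrier in electronic energy above the complex of the two partners at ωB97M-V/def2-TZVP//B3LYP-D3(BJ)/def2-SVP in the gas phase was 4.0 kcal/mol too low. The step as a whole comes with a reaction energy that comes to -90.3 kcal/mol between the minima at the two ends of the path, in electronic energy at ωB97M-V/def2-TZVP//B3LYP-D3(BJ)/def2-SVP in the gas phase.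

Geometry is the next question, taken one forming bond at a time. The optimised saddle point has C5-C2 measuring 2.43 Å at the transition state. The forecast of 2.55 Å for C5-C2 was 0.12 Å too long, which counts as a hit. The path ends with C5-C2 measuring 1.48 Å at the product end of the path. The other forming bond is taken the same way, and the same structure shows C7-C1 measuring 2.47 Å at the transition state. The forecast of 2.25 Å for C7-C1 was 0.22 Å too short. The path closes with C7-C1 measuring 1.50 Å at the product end of the path. Set side by side at the saddle point, C7-C1 at the transition state, 2.47 Å, is longer than C5-C2, 2.43 Å.

The remaining question concerns the bonding at the saddle point and its overall look. By bond order is meant the Wiberg bond order in the IAO basis, by charge the IAO charge, at B3LYP-D3(BJ)/def2-SVP. The two forming bonds show a bond order of 0.21 for C5-C2 at the transition state and a bond order of 0.22 for C7-C1. Of the bonds already present in the partners, the structure has a bond order of 2.64 for C2-C1 and a bond order of 1.48 for N8-C7. Between the partners, partner A has given up 0.09 e of charge at the transition state, and partner B has taken up 0.09 e of charge at the transition state. Turning to the motion of the atoms, C5-C2 makes up 49% of the stretching of the two forming bonds in the imaginary mode, and C7-C1 makes up 51% of the stretching of the two forming bonds in the imaginary mode. Along the path C7-C1 and C5-C2 change together. In terms of progress, C5-C2 stands at 19% of its change in bond order at the transition state, and C7-C1 stands at 21% of its change in bond order. At the transition state, C7-C1 and C5-C2 are about equally far along. The transition state is thus more even than the forecaster expected. On average the two forming bonds stand at 20% of their change in bond order at the transition state. The blind forecast that the transition state would be early holds: this is an early transition state.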